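`[H]/N=[C:7](/C[O-:5])[N+:4](C)(C)[CH3:6]`

Which bonds change in the step drawn here, between which atoms, and how high is its barrier? On the left of the arrow, C7 bears three groups: a double bond to an imine nitrogen that carries one hydrogen, a methylene group ending in the negatively charged oxygen O5, and the positively charged nitrogen N4 with its three methyl groups, of which C6 is one: `[H]/N=[C:7](/C[O-:5])[N+:4](C)(C)[CH3:6]>>[H]/N=[C:7](/C[O:5][CH3:6])[N:4](C)C`. The steps of one class all share one pattern of changing bonds between the same elements; in this step a carbon-oxygen bond forms and a carbon-nitrogen bond breaks; the members are steps that start from one molecule, taken from a public data set and computed anew. For the class it counts which bonds change and which of them share an atom, nothing else in the molecule; no member has more than 10 non-hydrogen atoms. The carbon of the step is C6, a methyl carbon that bears three hydrogens and has N4 as its one heavy neighbour. The oxygen of the step is O5, which has a single bond, to the methylene carbon, and bears the negative charge. N4 bears the positive charge and has four bonds to carbon: to C6, to C7 and to the two other methyl carbons. The methylene carbon and C7 stand between O5 and N4, so both ends of the change lie in one molecule, and the two formal charges cancel over that molecule. The C6-O5 bond forms and the C6-N4 bond breaks in the same step. New in the product is a methyl ether at O5, now a neutral oxygen bonded to C6, and N4 is a neutral nitrogen with three bonds to carbon. The two barriers told here count from the minimum at the reactant end of the path; in this class one molecule passes through the saddle point; all at B3LYP-D3(BJ)/def2-SVP, geometries and harmonic frequencies too, as an ideal gas at 298.15 K and 1 atm. A Gibbs free energy of activation adds to the electronic barrier the changes in zero-point energy, thermal enthalpy and, times minus the temperature, entropy. In electronic energy the barrier is 28.5 kcal/mol, in free energy 27.2 kcal/mol: this step's correction comes to -1.3 kcal/mol. -0.3 kcal/mol is the entropy term by itself: translation and nearly all rotation of the single molecule carry through to the saddle point unchanged. 137 of this class's steps give a median correction of -2.3 kcal/mol; their middle four fifths span -3.4 kcal/mol to -0.6 kcal/mol; the step told here lies inside that range. The rule to carry over: electronic barrier less 2.3 kcal/mol gives the barrier in free energy, within 1.7 kcal/mol for at least four in five counted steps. What the median correction gives here, 26.2 kcal/mol, misses the computed 27.2 kcal/mol by 1.0 kcal/mol: inside the margin.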